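Let us put the reactant on the board, `C=[C:1]=[C:8](C)[C:6](C)(N)[O:2]O`, and beside it the product, `C=[C:1]([O:2]O)/[C:8](C)=[C:6](\C)N`. We read the groups off as drawn. C1 is the middle carbon of an allene: on one side a terminal methylene group, on the other C8. C8 carries a methyl group and is bonded to C6. C6 is a saturated carbon with four different neighbours: C8, a methyl group, an amino group, and O2. O2 is the inner oxygen of a hydroperoxy group, and the outer oxygen holds the hydrogen.

In the product the hydroperoxy group sits on C1, still bonded through O2. So C6-O2 breaks and C1-O2 forms. In the drawing C1-C8 drops to a single bond and C8-C6 rises to a double bond. The methylene group keeps its double bond to C1, and the amino group stays on C6. The reacting atoms C1, C8, C6 and O2 make a ring of four atoms at the transition state, with O2 passing from one end of the three-carbon chain to the other.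

What is open for us? Where do the two bonds to O2 stand along the way, and what is the energy there? Do they change together or one after the other? Where on the path is the top, and how high is it?

Two conventions before any value goes up. On energies, what follows is electronic energy at B3LYP-D3(BJ)/def2-SVP in the gas phase wherever nothing else is named, with each barrier counted from the minimum at the reactant end of the path. On bonding, bond orders are Wiberg bond orders in the IAO basis.

We start at the reactant end and look at O2 and its two carbon partners. The calculation gives that at 1% of the stretch of the path in which the bonds change the electronic energy at B3LYP-D3(BJ)/def2-SVP in the gas phase is 14.1 kcal/mol above the minimum at the reactant end of the path, with C1-O2 at 2.49 Å (bond order 0.03), C6-O2 at 1.55 Å (0.80).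

Next we go to the middle of the stretch and look at the same two distances again, with O2 between C6 and C1. The calculation finds that at 50% of that stretch the energy is 35.9 kcal/mol, with C1-O2 at 2.11 Å (bond order 0.27), C6-O2 at 2.07 Å (0.35).

Now the position of the top. According to the calculation, the transition state comes at 55% of the stretch of the path in which the bonds change.

How high is it? For the climb along this path the calculation gives a barrier of 36.3 kcal/mol in electronic energy above the minimum at the reactant end of the path at B3LYP-D3(BJ)/def2-SVP in the gas phase. On the same geometries the second method gives a barrier of 41.9 kcal/mol in electronic energy above the minimum at the reactant end of the path at ωB97M-V/def2-TZVP//B3LYP-D3(BJ)/def2-SVP in the gas phase.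

That leaves the question of sequence for the two bonds to O2. The calculation finds that along the path C6-O2 changes before C1-O2.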